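Look at the reactant `[CH2:1]=[CH:6][CH2:5][S@@:4](=[O:7])Cc1ccccc1` as it is drawn. The sulfur S4 carries three things: the oxygen O7, a benzyl group, and an allyl chain joined through the methylene C5. Along that chain, C5 is bonded to C6, and C6 is double-bonded to the terminal methylene C1. Now look at the product `[CH2:5]=[CH:6][CH2:1][O:7][S:4]Cc1ccccc1`. What has happened to the allyl chain? It hangs on oxygen, and it has turned round: the C1-O7 bond forms, the C5-S4 bond breaks, C1-C6 and S4-O7 drop to single bonds and C6-C5 rises to a double bond. The benzyl group stays on sulfur and takes no part in the bond changes.

Which atoms have to meet at the saddle point? Count them: S4, C5, C6, C1 and O7. At the saddle point these reacting atoms form a ring of five.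

How high is the climb to that ring, and how much does the answer depend on the level that is asked? You need a convention before any energy is named: what follows is electronic energy at B3LYP-D3(BJ)/def2-SVP in the gas phase wherever nothing else is named, with each barrier counted from the reactant at its lowest located minimum. The geometries of the saddle point and of the minima on both sides come from that level, and there the calculation gives a barrier of 15.0 kcal/mol in electronic energy above the reactant at its lowest located minimum at B3LYP-D3(BJ)/def2-SVP in the gas phase. For the two ends of the step it gives a -7.5 kcal/mol reaction energy in electronic energy between the separate, relaxed molecules of the two sides at B3LYP-D3(BJ)/def2-SVP in the gas phase.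

Now keep those geometries and change the level. What does the same small basis set give with another functional? The calculation gives a barrier of 18.3 kcal/mol in electronic energy above the reactant at its lowest located minimum at PBE0-D3(BJ)/def2-SVP//B3LYP-D3(BJ)/def2-SVP in the gas phase. Against the starting level, in electronic energy in the gas phase, the change from B3LYP-D3(BJ)/def2-SVP to PBE0-D3(BJ)/def2-SVP//B3LYP-D3(BJ)/def2-SVP raises the barrier, counted from the reactant at its lowest located minimum, by 3.3 kcal/mol. Go on to its partner with the triple-zeta basis set: in electronic energy in the gas phase, the change from B3LYP-D3(BJ)/def2-SVP to PBE0-D3(BJ)/def2-TZVP//B3LYP-D3(BJ)/def2-SVP raises the barrier, counted from the reactant at its lowest located minimum, by 9.5 kcal/mol. The reaction energy is worth a look here too, and the calculation gives a 5.2 kcal/mol reaction energy in electronic energy between the separate, relaxed molecules of the two sides at PBE0-D3(BJ)/def2-TZVP//B3LYP-D3(BJ)/def2-SVP in the gas phase.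

Next come two levels that share a functional. With the first of them the calculation gives a barrier of 21.7 kcal/mol in electronic energy above the reactant at its lowest located minimum at M06-2X/6-311+G(d,p)//B3LYP-D3(BJ)/def2-SVP in the gas phase. With the second it gives a barrier of 26.3 kcal/mol in electronic energy above the reactant at its lowest located minimum at M06-2X/def2-TZVP//B3LYP-D3(BJ)/def2-SVP in the gas phase, and the ends of the step are then separated by a -0.4 kcal/mol reaction energy in electronic energy between the separate, relaxed molecules of the two sides at M06-2X/def2-TZVP//B3LYP-D3(BJ)/def2-SVP in the gas phase.

One level remains. What does it do to the barrier? Here, in electronic energy in the gas phase, the change from B3LYP-D3(BJ)/def2-SVP to ωB97X-D/6-311+G(d,p)//B3LYP-D3(BJ)/def2-SVP raises the barrier, counted from the reactant at its lowest located minimum, by 8.0 kcal/mol. Outside that comparison, ωB97M-V/def2-TZVP gives this step a reaction energy of +1.4 kcal/mol on the same geometries. ωB97M-V/def2-TZVP also gives this step a barrier of 27.1 kcal/mol. In solution an allylic sulfoxide is as a rule more stable than its sulfenate, so that rearrangement usually runs slightly uphill.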